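`C[C@@H:6]1[CH:2]=[C:1](c2cccnc2)[O:3]1`

O3-C6, O3-C1, C2-C6 and C1-C2 are the four bonds you need to watch in `C[C@@H:6]1[CH:2]=[C:1](c2cccnc2)[O:3]1>>C/[CH:6]=[CH:2]/[C:1](c1cccnc1)=[O:3]`. The step drawn here, read from left to right, is a four-electron ring opening of a 2H-oxete.

What do you have on the left? A four-membered ring built from O3, C1, C2 and C6. O3 is its one heteroatom, bonded to C1 on one side and to C6 on the other. C1 and C2 share the ring's double bond, and C2 is joined to C6 by a single bond.

Now go round the substituents. What does C1 carry? Outside the ring it bears a pyridine ring, joined through a ring carbon, with one further carbon between that point of attachment and the pyridine nitrogen. C2 carries one hydrogen. C6 is the saturated ring atom: it bears one hydrogen and a methyl group, and with four different neighbours it is a stereocentre, drawn with a defined configuration. O3 bears no substituent, and the molecule carries no formal charge.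

Which bond goes? O3-C6 breaks, and that opens the ring. No new bond forms between atoms that were apart. The other three bonds stay in place and change their order: O3-C1 rises to a double bond, C2-C6 rises to a double bond, and C1-C2 drops to a single bond.

And what stands on the right? An open chain with a ketone at C1, and a new carbon-carbon double bond drawn trans. C6, an alkene carbon now, is not a stereocentre.

In this class one molecule passes through the saddle point; level, geometries and harmonic frequencies: B3LYP-D3(BJ)/def2-SVP, gas phase; both barriers count from the reactant at its lowest located minimum. Vibrations keep half a quantum each even at absolute zero: the zero-point energy; its change on the way to the saddle point goes into the barrier. A correction of -1.9 kcal/mol leads from 22.8 kcal/mol in electronic energy to 20.9 kcal/mol with zero-point energy. Over 212 counted reactions of the class: a median of -1.8 kcal/mol, -2.0 kcal/mol to -1.3 kcal/mol for four in five. For a further reaction of the class: its electronic barrier less 1.8 kcal/mol, margin 0.5 kcal/mol: enough in at least four of five counted reactions. Here: 22.8 kcal/mol less 1.8 kcal/mol leaves 21.0 kcal/mol, against 20.9 kcal/mol computed: 0.1 kcal/mol apart, inside the margin.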